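`CC[C:3](=[O:1])/[C:8](Cl)=[C:5](/C)[O:6][SiH:2](C)C>>CC/[C:3]([O:1][SiH:2](C)C)=[C:8](\Cl)[C:5](C)=[O:6]`

`CC[C:3](=[O:1])/[C:8](C(F)F)=[C:5](/C)[O:6][SiH:2](C)C>>CC/[C:3]([O:1][SiH:2](C)C)=[C:8](\C(F)F)[C:5](C)=[O:6]`

Each of the two reactions drawn here, read from left to right, is a 1,5-shift of a silyl group between the two oxygens of a silyl enol ether of a 1,3-dicarbonyl compound.

The single change between the two structures is the group on C8: a chlorine atom in the chloro member, a difluoromethyl group in the difluoromethyl member. Everything else is shared. Each reactant is a silyl enol ether in which C5 carries a methyl group and O6, O6 carries the dimethylsilyl group through Si2, and C5 is double-bonded to C8. C8 is also joined to C3, the carbonyl carbon of a ketone that bears O1 and an ethyl group. In both reactions the O1-Si2 bond forms and the O6-Si2 bond breaks, so the silyl group passes from one oxygen to the other. As drawn, O1-C3 drops to a single bond, C3-C8 rises to a double bond, C8-C5 drops to a single bond and C5-O6 rises to a double bond. The varied group sits on neither atom of a bond that forms or breaks: C8 is the middle atom of the chain O1-C3-C8-C5-O6, two bonds from each oxygen. Each product is again a silyl enol ether, with Si2 on O1 and C3 double-bonded to C8, while C5 and O6 make up the carbonyl of a methyl ketone.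

A gap is called only where it is larger than 1.0 kcal/mol; the barriers are told at B3LYP-D3(BJ)/def2-SVP, in the gas phase, all of them; both members' barriers are counted from the reactant at its lowest located minimum; no structure is optimised anew for the other kind of energy: geometries and harmonic frequencies are those of B3LYP-D3(BJ)/def2-SVP; a free energy here means 298.15 K and an ideal gas at 1 atm for every molecule. For the chloro member the barrier in electronic energy is 7.1 kcal/mol, for the difluoromethyl member it is 5.7 kcal/mol, a gap of 1.4 kcal/mol with the difluoromethyl member as the lower. In free energy the calculation gives 8.3 kcal/mol for the chloro member and 7.4 kcal/mol for the difluoromethyl member; at 0.9 kcal/mol apart the two are too close to call. With the change of the kind of energy the chloro member's barrier moves by +1.2 kcal/mol and the difluoromethyl member's by +1.7 kcal/mol; the gap between the two, counted as the difluoromethyl member's barrier less the chloro member's, changes from -1.4 kcal/mol to -0.9 kcal/mol, by 0.5 kcal/mol. With 42 pairs of 51 reactions of this class counted, a gap moves by 0.4 kcal/mol in the median where a barrier moves by 1.2 kcal/mol (sizes alone), and by 0.6 kcal/mol or less in eight pairs of ten; counted over the 16 pairs whose gap is called in electronic energy: the same order in free energy in 13, the other order in none, too close to call in 3; this pair is one of those counted. With a further pair of the class in view, carry the gap over from electronic energy to free energy unchanged and allow 0.6 kcal/mol, which covers eight cases of ten; a barrier by itself moves by 1.2 kcal/mol in the median, at least twice as far as a gap (0.4 kcal/mol); these numbers are on the change of the kind of energy alone, not on how true the harmonic treatment is. This pair's gap moves by 0.5 kcal/mol, within the 0.6 kcal/mol that eight of ten keep; and the order that is called in electronic energy cannot be called in free energy.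

How often such an estimate holds was counted on some computed cases of the class; for further cases it may hold less often.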